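You asked what this copper complex does with its alkene, so let us read the drawing: `[Cu:5]<-1(<-[P:3](C(C)(C)C)(C(C)(C)C)C(C)(C)C)(<-[CH:1](Cn2/c(c([nH]/c(=C\CC)c2=O)=O)=C\c2ccccc2OC)=[CH2:2]1)[B:4]1OCCO1>>[Cu:5]([C@@H:1]([CH2:2][B:4]1OCCO1)Cn1c(=O)/c(=C/CC)[nH]c(=O)/c1=C/c1ccccc1OC)<-[P:3](C(C)(C)C)(C(C)(C)C)C(C)(C)C`

Start at the far end, at the methoxy group on the benzene ring. That ring hangs by a carbon-carbon double bond from a six-membered ring that holds two nitrogens and two carbonyl groups, and a propylidene arm sits on the opposite side of that ring. One ring nitrogen carries an allyl arm, and the alkene end of that arm, C1 and C2, lies side-on against Cu5. At the start Cu5 bears tri-tert-butylphosphine and a boryl group. B4 sits in a five-membered ring with two oxygens and an ethylene bridge. The change drawn is an insertion of an alkene into a copper-boron bond that leaves copper on the inner carbon.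

Now to the numbers behind the walk. OrbMol v2 (a neural network potential) provided both energies and geometries. What anchors them? OrbMol v2 approximates ωB97M-V/def2-TZVPD; a small network taught at that level on similar steps corrected geometries and energies alike.

Which end of the alkene takes the boron? In the drawing C2-B4 forms while Cu5-B4 and Cu5-C2 break. The direction of addition was set by the drawing and not found by the calculation, and the direction with Cu5 on C2 is not told here. Which spin state do we work in? The complex was taken as a singlet throughout. How much of the chemistry do we see? This is a single step of the cycle, from a complex treated as already formed.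

Does Cu5 let go of B4 on the way to the saddle? Cu5-B4 is 2.04 Å in the first minimum and 2.05 Å at the transition state. What happens to the alkene carbons? C1-C2 is 1.39 Å in the first minimum, 1.47 Å at the transition state and 1.54 Å in the second minimum. In the first minimum Cu5-C1 is 2.12 Å, at the transition state 2.03 Å, in the second minimum 1.96 Å. Cu5-C2 goes from 2.03 Å in the first minimum to 1.97 Å in the transition state and to 2.88 Å in the second minimum. What about the phosphine? Cu5-P3 is 2.28 Å in the first minimum, 2.19 Å in the transition state and 2.23 Å in the second minimum. And the new bond? The saddle-point length of C2-B4 is left out, as the method fixes it less well. In the second minimum C2-B4 reads 1.56 Å.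

Last, how steep is the climb? Counting starts at the starting form, in gas-phase electronic energy. The step passes through a saddle point 9.2 kcal/mol above the start. One starting conformer lies behind the barrier. The second minimum sits 26.1 kcal/mol below the first. The product side then faces an activation barrier of 35.3 kcal/mol for the way back.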